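In `CC(=O)[N-:5][N+:1](C)=[CH2:4].N#CC[CH:6]=[CH2:3]>>CC(=O)[N:5]1[N:1](C)[CH2:4][CH2:3][C@@H:6]1CC#N` an acetyl group sits on N5, a methyl group sits on N1, and a cyanomethyl group sits on C6. In `[CH2:4]=[N+:1](C)[N-:5]C(C)=O`, N1 and C4 are joined by a double bond, and C4 is a methylene end that carries two hydrogens. N5 bears the formal negative charge and N1 the formal positive charge, so the chain N5, N1, C4 is an azomethine imine with its acetyl group directly on the anionic nitrogen. The alkene `[CH2:3]=[CH:6]CC#N` is terminal: C3 is its methylene end, and C6 is the substituted carbon, with one hydrogen and the cyanomethyl group. A methylene group stands between the cyano group and C6, so the cyano carbon lies two bonds from C6. The product `CC(=O)[N:5]1[C@@H:6](CC#N)[CH2:3][CH2:4][N:1]1C` tells which atoms meet: C4 is bonded to C3 and N5 is bonded to C6, so the two methylene ends are joined and the substituted alkene carbon stands on the acylated nitrogen. Thus C4-C3 forms and N5-C6 forms in the same step, while C4-N1 drops to a single bond and C3-C6 drops to a single bond. The nitrogen-nitrogen bond stays in place, and the new ring holds N5, N1, C4, C3 and C6, five atoms in all. Both formal charges are gone from the drawn product, a neutral pyrazolidine. C6 is its one stereocentre. The saddle point of this step is the exo transition state. Energies are electronic, at B3LYP-D3(BJ)/def2-SVP; the barrier is counted from the complex of the two partners; each number in a solvent rests on single points at the gas-phase geometries and is set against the gas phase; 0.5 kcal/mol or less counts as about the same. For this exo saddle point the calculation gives a barrier of 8.5 kcal/mol in the gas phase. The acetyl group on N5 and the cyanomethyl group on C6 stay attached through the step. Acetonitrile raises the barrier by 0.1 kcal/mol in the conductor-like model and leaves it unchanged to the tenth of a kcal/mol in SMD: both count as about the same as in the gas phase. Toluene raises the barrier by 0.2 kcal/mol in the conductor-like model and raises it by 0.2 kcal/mol in SMD: both count as about the same as in the gas phase. In the conductor-like model the barrier comes out about the same in acetonitrile and in toluene: 0.1 kcal/mol apart. The charges are IAO charges. The labelled atoms are N1, N5, C4, C3 and C6 of the drawn structures: at them C4-C3 forms, N5-C6 forms, C4-N1 drops to a single bond and C3-C6 drops to a single bond. The labelled atoms bear 0.18 e less charge, whatever its sign, at the transition state than at the reactant end of the path. Of every 100 steps computed alike whose labelled atoms bear over 0.10 e less charge, signs aside, at the transition state, acetonitrile in the conductor-like model lowers the barrier in 31, leaves it about the same in 36 and raises it in 33: this step is one of the 36 with about the same barrier; in SMD acetonitrile leaves this step's barrier about the same.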